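Two new bonds have to be made in `CC[N:5]=[N+:7]=[N-:3].C1COC([C:1]#[N:4])O1>>CC[n:5]1[n:7][n:3][n:4][c:1]1C1OCCO1`: N5-C1 and N3-N4. No bond is drawn as broken; N5-N7, N7-N3 and C1-N4 remain as bonds of the five-membered ring of the product. As drawn, from left to right, this step is a 1,3-dipolar cycloaddition of an organic azide to a cyano group.

One saddle point stands between the two sides. How high is it? Before you answer, ask what you mean by the barrier: which kind of energy, which level, which medium? Start with a convention: unless the sentence names something else, read every energy as electronic energy at ωB97M-V/def2-TZVP on geometries from B3LYP-D3(BJ)/def2-SVP in the gas phase and every barrier as measured from the separated molecules. The saddle point stands at a 20.7 kcal/mol barrier in electronic energy above the separated molecules at ωB97M-V/def2-TZVP//B3LYP-D3(BJ)/def2-SVP in the gas phase.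

What happens once you leave the bare electronic energy? Take zero-point energy: the calculation gives a 21.8 kcal/mol barrier in electronic energy with zero-point energy above the separated molecules at ωB97M-V/def2-TZVP//B3LYP-D3(BJ)/def2-SVP in the gas phase. Enthalpy comes next, at a 21.2 kcal/mol barrier in enthalpy above the separated molecules at ωB97M-V/def2-TZVP//B3LYP-D3(BJ)/def2-SVP in the gas phase. You can take that same move on the geometry's own level. Going from electronic energy to enthalpy at B3LYP-D3(BJ)/def2-SVP in the gas phase moves the barrier, counted from the separated molecules, by 0.5 kcal/mol: the two values count as about the same.

The free energy of activation is the free-energy difference between the saddle point and the starting state, the quantity that enters the rate constant. In its harmonic form the saddle point stands at a 34.6 kcal/mol barrier in free energy (harmonic, 1 atm) above the separated molecules at ωB97M-V/def2-TZVP//B3LYP-D3(BJ)/def2-SVP in the gas phase. Again on the geometry's own level, going from electronic energy to free energy (harmonic, 1 atm) at B3LYP-D3(BJ)/def2-SVP in the gas phase raises the barrier, counted from the separated molecules, by 13.9 kcal/mol. Treat the low modes after Grimme and you arrive at a 35.2 kcal/mol barrier in free energy (low modes after Grimme, 1 atm) above the separated molecules at ωB97M-V/def2-TZVP//B3LYP-D3(BJ)/def2-SVP in the gas phase. Change the standard state and the harmonic value gives way to a 32.7 kcal/mol barrier in free energy (harmonic, 1 M) above the separated molecules at ωB97M-V/def2-TZVP//B3LYP-D3(BJ)/def2-SVP in the gas phase. Keep that standard state, bring back the low modes after Grimme, and you have a 33.3 kcal/mol barrier in free energy (low modes after Grimme, 1 M) above the separated molecules at ωB97M-V/def2-TZVP//B3LYP-D3(BJ)/def2-SVP in the gas phase. Once more on the geometry's own level, going from electronic energy to free energy (low modes after Grimme, 1 M) at B3LYP-D3(BJ)/def2-SVP in the gas phase raises the barrier, counted from the separated molecules, by 12.6 kcal/mol.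

Now keep the structures and change the method. Level after level on the same structures (the saddle point and the minima on both sides, from B3LYP-D3(BJ)/def2-SVP), the barrier in electronic energy above the separated molecules in the gas phase reads 14.8 kcal/mol at B3LYP-D3(BJ)/def2-SVP, 20.6 kcal/mol at M06-2X/6-311+G(d,p), 23.5 kcal/mol at M06-2X/def2-TZVP, 18.7 kcal/mol at PBE0-D3(BJ)/def2-TZVP and 20.7 kcal/mol at ωB97M-V/def2-TZVP. How large is each shift against the geometry's own level? Taking them in turn, in electronic energy in the gas phase, the change from B3LYP-D3(BJ)/def2-SVP to M06-2X/6-311+G(d,p)//B3LYP-D3(BJ)/def2-SVP raises the barrier, counted from the separated molecules, by 5.8 kcal/mol. Next, in electronic energy in the gas phase, the change from B3LYP-D3(BJ)/def2-SVP to M06-2X/def2-TZVP//B3LYP-D3(BJ)/def2-SVP raises the barrier, counted from the separated molecules, by 8.7 kcal/mol. Then, in electronic energy in the gas phase, the change from B3LYP-D3(BJ)/def2-SVP to PBE0-D3(BJ)/def2-TZVP//B3LYP-D3(BJ)/def2-SVP raises the barrier, counted from the separated molecules, by 3.9 kcal/mol.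

What happens once a continuum surrounds the molecules? At B3LYP-D3(BJ)/def2-SVP, in electronic energy, a conductor-like polarizable continuum model of acetonitrile in place of the gas phase raises the barrier, counted from the separated molecules, by 1.3 kcal/mol. Next, at B3LYP-D3(BJ)/def2-SVP, in electronic energy, the SMD (solvation model based on density) continuum model of acetonitrile in place of the gas phase moves the barrier, counted from the separated molecules, by 0.1 kcal/mol: the two values count as about the same. For the other solvent, at B3LYP-D3(BJ)/def2-SVP, in electronic energy, a conductor-like polarizable continuum model of toluene in place of the gas phase moves the barrier, counted from the separated molecules, by 0.9 kcal/mol: the two values count as about the same. Finally, at B3LYP-D3(BJ)/def2-SVP, in electronic energy, the SMD (solvation model based on density) continuum model of toluene in place of the gas phase moves the barrier, counted from the separated molecules, by 0.4 kcal/mol: the two values count as about the same.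

The step ends with a -32.1 kcal/mol reaction energy in electronic energy between the minima at the two ends of the path at ωB97M-V/def2-TZVP//B3LYP-D3(BJ)/def2-SVP in the gas phase. The same path also has a -29.7 kcal/mol reaction energy in electronic energy between the minima at the two ends of the path at B3LYP-D3(BJ)/def2-SVP in the gas phase.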